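`C[C@H:9]1[CH:2]=[C:4](C2CC2)[CH2:5][C:1]1=[O:8]`

Bonds to keep track of, by label: C9-C1, C5-C1, C9-C2, C4-C5, C1-O8 and C2-C4, all in `C[C@H:9]1[CH:2]=[C:4](C2CC2)[CH2:5][C:1]1=[O:8]>>C/[CH:9]=[CH:2]/[C:4](C1CC1)=[CH2:5].[C-:1]#[O+:8]`. As drawn, from left to right, this step is a cheletropic loss of carbon monoxide from a cyclic ketone to a diene.

The reactant is a five-membered ring of C1, C9, C2, C4 and C5. C1 is the carbonyl carbon, carrying O8 and bonded to C9 and C5. C9 is the ring's one stereocentre: it bears a methyl group and a hydrogen, and it links C1 to C2. C2 bears a hydrogen and is double-bonded to C4. C4 has no hydrogen and carries a cyclopropyl group. C5 is a methylene that closes the ring between C4 and C1. The ring's double bond is separated from C1 by one saturated carbon on each side, C9 and C5.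

Two bonds break, C9-C1 and C5-C1, both at C1, and C1 leaves the ring with O8 still attached. No bond forms between atoms that were apart; the remaining changes are changes of order. C1-O8, a double bond in the reactant, is drawn as a triple bond in carbon monoxide, with a formal negative charge on C1 and a formal positive charge on O8. C9-C2 rises to a double bond, C4-C5 rises to a double bond, and C2-C4 drops to a single bond. The four remaining ring carbons now form an open chain, with the methyl group on C9 at one end, a terminal methylene at C5 at the other, and the cyclopropyl group still on C4. The stereocentre at C9 is gone, and the new double bond at C9-C2 is drawn trans, with the methyl group and C4 on opposite sides. No hydrogen changes its carbon.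

Both barriers are electronic energies in the gas phase, counted from the reactant at its lowest located minimum, on geometries from B3LYP-D3(BJ)/def2-SVP. Between M06-2X/def2-TZVP and ωB97M-V/def2-TZVP this step's barrier moves by +2.3 kcal/mol: from 53.1 kcal/mol to 55.4 kcal/mol. The class's own record, 378 steps computed alike: a median move of +2.4 kcal/mol, eight of ten from +2.0 kcal/mol to +2.7 kcal/mol: this step lies inside that span. What to allow for on a next step of this class computed alike: 0.4 kcal/mol around the barrier at M06-2X/def2-TZVP with the class's median added, as in eight of ten or more of these steps. Held against this step: the sum, 55.5 kcal/mol, lies 0.1 kcal/mol from the barrier at ωB97M-V/def2-TZVP, 55.4 kcal/mol: inside the allowance.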